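Student: In `N[CH2:6][O:8][C:9](=O)O`, which bonds have to change to give `NC=O` and `O=CO`, and how high is the barrier?

Begin with what is drawn. C6 is a methylene carbon that bears an amino group, the hydrogen H6 and the oxygen O8. O8 bridges to C9, and C9 also carries a carbonyl oxygen and a hydroxyl group. Between reactant and products, C6-H6 breaks, C9-O8 breaks and C9-H6 forms. In the drawing C6-O8 rises to a double bond, the carbonyl of the amide product. H6, C6, O8 and C9 are the four reacting atoms, and they form a ring of four atoms at the saddle point.

A forecaster who saw only the structures reasoned as follows. It reasoned that the amino group would push electron density toward C6 and make H6 hydridic. The forecaster thought the two other oxygens on C9 should make that carbon a good acceptor, and that their donation should weaken C9-O8. The forecaster argued that the small ring would cost energy, and it expected a barrier that the amino group would bring down only somewhat. For the geometry it expected C9-O8 to be stretched strongly, since the forecaster thought cleavage from a carbon turning planar should come early, a mistaken premise here, as C9 is already a planar carbonyl carbon in the reactant. It expected C9-H6 to be long still, and it concluded that C9-O8 would be the further along of the two.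

The saddle point and the energies are the RGD1 data set's: electronic energies at B3LYP-D3/TZVP in the gas phase, each side as the set optimised it, each molecule on its own. The set assigned the saddle point to this reaction with a trained classifier and reports no path followed from it at a DFT level. Bond orders (Wiberg, IAO basis) and IAO charges are ours, at B3LYP-D3(BJ)/def2-SVP on the set's geometries.

Now look at the ring itself. The optimised saddle point has C9-H6 at 1.32 Å and C6-H6 at 1.57 Å and C9-O8 at 1.56 Å at the transition state. On the new bond to hydrogen: the forecast of 1.35 Å for C9-H6 came out 0.03 Å too long, which counts as a hit. The forecast of 1.90 Å for C9-O8 came out 0.34 Å too long.

How far has each bond come? In shares of the change in bond order, C9-H6 has made 56% of its change in bond order, and C9-O8 has made 41% of its change in bond order. For this pair, the blind forecast that C9-O8 would be further along than C9-H6 at the transition state has the numbers leaning against it: they put C9-H6 ahead, though not by enough on every measure for a firm call. The remaining bond is the one from which H6 departs: C6-H6 has made 68% of its change in bond order at the transition state. Set against the carbon-oxygen bond, at the transition state, C9-O8 is less advanced than C6-H6. Where the saddle point stands between the two sides can also be said: this is a central transition state.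

Only now the energies. The calculation finds a 73.0 kcal/mol barrier above the reactant. As to the height, the blind forecast of 45.0 kcal/mol for the barrier came out 28.0 kcal/mol too low. Comparing the two sides gives a reaction energy that comes to 10.0 kcal/mol. For the way back there is a 63.0 kcal/mol reverse barrier above the separate products.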